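`CO[C:9](=O)[C@:6]1(C)[CH:3]=[CH:8][CH:4]=[C:2]1C(F)(F)F>>CO[C:9](=O)[C@:2]1(C(F)(F)F)[C:6](C)=[CH:3][CH:8]=[CH:4]1`

`CO[C:9](=O)[C@:6]1(C)[CH:3]=[CH:8][CH:4]=[C:2]1OC(C)C>>CO[C:9](=O)[C@:2]1(OC(C)C)[C:6](C)=[CH:3][CH:8]=[CH:4]1`

Taken from left to right as drawn, the one reaction is a [1,5]-sigmatropic shift of an acyl group around a cyclopentadiene ring and so is the other.

Single change between the two drawings: the trifluoromethyl member has a trifluoromethyl group on C2, and the isopropoxy member has an isopropoxy group there, bound through its oxygen. Left-hand side of each: a cyclopentadiene ring running C6, C3, C8, C4, C2. C6 is the saturated ring atom and carries a methyl group and the methyl ester, whose carbonyl carbon is C9. Right-hand side of each: the ring has C2 as its saturated atom, carrying the ester and the varied group. For both members, C9-C2 is the new bond, and C9-C6 is gone. In the ring, C6-C3 rises to a double bond and C4-C8 rises to a double bond; C2-C4 drops to a single bond and C8-C3 drops to a single bond. The varied group sits on C2 on both sides, directly on an atom whose bonds change. On the left-hand side, its atom is next to C6, which holds the ester. On the right-hand side, it shares C2 with the ester.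

Right-hand side less left-hand side, taken between the reactant and the product, each at its lowest located minimum: that is either member's reaction energy; lower means more negative or less positive, and a lower member is named only where the two differ by more than 1.0 kcal/mol; the reaction energies compared are electronic ones, from the single level B3LYP-D3(BJ)/def2-SVP; structures are not part of the comparison: reactants and products are the gas-phase ones in both media.

Taken in the gas phase, the reaction energy is 1.1 kcal/mol in the trifluoromethyl member's case and 8.4 kcal/mol in the isopropoxy member's; the difference comes to 7.3 kcal/mol, and the lower value belongs to the trifluoromethyl member.

The trifluoromethyl member's reaction energy in a conductor-like polarizable continuum model of toluene amounts to 1.6 kcal/mol, the isopropoxy member's to 8.4 kcal/mol: the trifluoromethyl member is lower in reaction energy by 6.8 kcal/mol.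

Subtracting the trifluoromethyl member's reaction energy from the isopropoxy member's gives the energy of a formal exchange: the isopropoxy member's reaction forwards, the trifluoromethyl member's backwards.

On going from the gas phase to the conductor-like model of toluene the reaction energy of the trifluoromethyl member shifts by +0.5 kcal/mol, the one of the isopropoxy member by 0.0 kcal/mol; the difference was +7.3 kcal/mol and becomes +6.8 kcal/mol: a change of 0.5 kcal/mol.

From 121 reactions of this class 126 pairs were formed and counted: the median sizes are 0.2 kcal/mol for the shift of a reaction energy and 0.1 kcal/mol for the change of a difference; in eight pairs out of ten the change stays at 0.3 kcal/mol or less; ranking is possible in the gas phase for 60 pairs: in the conductor-like model of toluene the ranking comes out the same in 56, opposite in none, too close to call in 4; this pair is part of that count.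

Given a further pair from this class, estimate the difference in the conductor-like model of toluene by the one in the gas phase; eight times out of ten the two lie within 0.3 kcal/mol; the lower member stays the lower in 56 of 60 pairs that can be ranked; single reaction energies are shifted at least twice as much, 0.2 kcal/mol against 0.1 kcal/mol in the median; the accuracy of the continuum model is not what these counts test.

This pair: a change of 0.5 kcal/mol in the difference, outside the 0.3 kcal/mol that covers eight pairs in ten; the trifluoromethyl member stays the lower member, in the gas phase and in the conductor-like model of toluene.

How often such an estimate holds was counted on some computed cases of the class; for further cases it may hold less often.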